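`C1N(S(=O)(c2cc(c(OC[CH:7]=[CH2:6])[c:4]c2)N)=O)CCCCC1`

C4 in `C1N(S(=O)(c2cc(c(OC[CH:7]=[CH2:6])[c:4]c2)N)=O)CCCCC1` is a ring carbon that carries no hydrogen and bears the unpaired electron. One ring neighbour of C4 holds the oxygen of the allyloxy group, and the amino group sits on the next ring carbon beyond that one. The other neighbour of C4 carries only hydrogen, and the sulfonyl group stands one ring carbon further on. The sulfonyl sulfur is bonded to the nitrogen of a saturated seven-membered ring. In the allyl chain, C7 and C6 share the double bond, and C6 is the terminal methylene carbon.

What has to change to reach `O1C[CH:7][CH2:6][c:4]2c1c(cc(c2)S(=O)(N1CCCCCC1)=O)N`? Comparing the two drawings, C6-C4 forms and C6-C7 becomes single. No bond breaks as drawn. In the product, C7 carries the unpaired electron.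

As drawn, the step is an attack of an aryl radical on an allyl group that makes a six-membered ring.

How far apart are the two carbons at the saddle point, and how much has the double bond stretched there? The calculation locates C6-C4 at 2.32 Å at the saddle point, with C6-C7 at 1.34 Å at the saddle point.

What do these lengths stand beside? The double bond of the drawing appears as C6-C7 at 1.32 Å in the path's first minimum. The other side of the step shows C6-C7 measuring 1.48 Å at the product end of the path, together with C6-C4 at 1.51 Å at the end of the path.

How large is the barrier, and where does the step finish? For the energies, counting starts at the path's first minimum, with gas-phase free energy (298 K, 1 atm, low modes after Grimme). Behind energies and structures stands a neural network potential named OrbMol v2. This ring closure has a barrier of 7.9 kcal/mol. Its balance comes out as a reaction energy of -37.3 kcal/mol between the minima at either end. The path was traced from a single starting conformer. The potential imitates ωB97M-V with def2-TZVPD.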